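The forecaster saw only the drawn structures, the two bonds that change, and the question asked; no energy, no length and no charge from the calculation was available to it. The reactant is `C=C(C)[C:4](=C)[N:8](O)[C-:3]=[NH2+]` and the product is `C=C(C)[C:4](=C)/[C:3](N)=[N:8]/O`. As drawn, N8 carries a hydroxyl group, the vinylic carbon C4 of a diene unit, and C3, which bears a formal negative charge next to a nitrogen with a formal positive charge. In the product the formal charges are gone, C3 is doubly bonded to N8 and carries an amino group. The bond C3-C4 forms and the bond C4-N8 breaks. C3, C4 and N8 are mutually adjacent, so the reacting atoms make up a ring of three atoms at the transition state.

The forecaster pictured the negatively charged C3 attacking C4 while the link from C4 to N8 loosened. It reasoned that the positively charged nitrogen would keep electron density on C3 available for the new bond. The forecaster thought that the hydroxyl oxygen on N8 would weaken the breaking bond through lone-pair repulsion, and that the diene would spread the charge developing at C4. The forecaster judged the driving force to be large, since a charge-separated species with a weak carbon-nitrogen single bond would be exchanged for a neutral conjugated product with a new carbon-carbon bond and a carbon-nitrogen double bond. From this the forecaster inferred that the climb should be easy and that the transition state should look like the reactant. The forming bond was therefore expected to be still long there, and the breaking bond was expected to be stretched only moderately.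

The geometry comes first. The calculation starts with C4-N8 at 1.43 Å at the reactant end of the path. At the saddle point it gives C3-C4 at 1.79 Å and C4-N8 at 1.72 Å at the transition state, and the vibrational analysis there gives a single imaginary frequency of 525i cm-1. In that mode, of the stretching of the two forming and breaking bonds in the imaginary mode, C3-C4 makes up 54%. The path finishes with C3-C4 at 1.49 Å at the product end of the path. As for the course of the rearrangement, along the path the bonds change in one stage.

The electronic description of the three-membered arrangement needs a convention: the charges are IAO charges and the bond orders are of Wiberg's kind, in the IAO basis, at B3LYP-D3(BJ)/def2-SVP. The calculation gives a bond order of 0.50 for C3-C4 at the transition state and a bond order of 0.58 for C4-N8. Expressed as progress, on average the two forming and breaking bonds stand at 45% of their change in bond order, and the calculation assigns a synchronicity of 0.91 at the transition state. For the attacking carbon the calculation gives a charge of -0.12 e on C3 at the reactant end of the path and then a charge of 0.03 e on C3 at the transition state. For the nitrogen that is left behind it gives a charge of 0.01 e on N8 at the reactant end of the path and a charge of -0.08 e on N8 at the transition state.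

The energies also need a convention: the level is ωB97M-V/def2-TZVP//B3LYP-D3(BJ)/def2-SVP in the gas phase and the energies are given in electronic energy, unless something else is named; a barrier is counted from the minimum at the reactant end of the path. For the climb to the saddle point the calculation gives a barrier of 40.9 kcal/mol in electronic energy above the minimum at the reactant end of the path at ωB97M-V/def2-TZVP//B3LYP-D3(BJ)/def2-SVP in the gas phase. For the whole step it gives a reaction energy of -36.3 kcal/mol in electronic energy between the minima at the two ends of the path at ωB97M-V/def2-TZVP//B3LYP-D3(BJ)/def2-SVP in the gas phase.

The verdicts can now be taken item by item. On the height of the climb: the blind forecast of 21.0 kcal/mol for the barrier in electronic energy above the minimum at the reactant end of the path at ωB97M-V/def2-TZVP//B3LYP-D3(BJ)/def2-SVP in the gas phase came out 19.9 kcal/mol too low. On the forming bond: the blind forecast of 2.05 Å for C3-C4 at the transition state came out 0.26 Å too long. On the breaking bond: the forecast of 1.60 Å for C4-N8 came out 0.12 Å too short, which counts as a hit. On the place of the saddle point along the path: the blind forecast that the transition state would be early does not hold: this is a central transition state.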